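Let us begin at the reactant end of the path, with nothing on the board but the two molecules as they are drawn. On one side we have the ketene `O=[C:1]=[C:5](F)F`, on the other the alkyne `C[C:7]#[C:2]CC#N`, and the whole step is drawn as `O=[C:1]=[C:5](F)F.C[C:7]#[C:2]CC#N>>C[C:7]1=[C:2](CC#N)[C:1](=O)[C:5]1(F)F`. As drawn, from left to right, this step is a [2+2] cycloaddition of a ketene with an alkyne to a cyclobutenone.

We take the atoms one at a time. In the ketene, C1 is the central carbon: it holds the oxygen by a double bond and is joined by a second double bond to C5, and C5 carries both fluorines. In the alkyne, C7 and C2 are the two carbons of the triple bond. C7 carries the methyl group. C2 carries a methylene group, and the cyano group hangs on that methylene.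

Now we read the right-hand side of the arrow. Two bonds form, C5-C7 and C1-C2. The drawn product holds a four-membered ring. Its ring atoms are C1, C2, C7 and C5. C5-C1 drops to a single bond. In the drawn ring, C2 and C7 are joined by a double bond, C1 keeps its oxygen, and C5 keeps its two fluorines.

Several questions stay open for the path, and we take each one where it comes up. We need a common language for the numbers. Here the level is B3LYP-D3(BJ)/def2-SVP in the gas phase, energies are told in electronic energy and a barrier is measured from the complex of the two partners, save where something else is named. Bond orders are Wiberg bond orders in the IAO basis.

We look at the two pairs of atoms that have to bond, C1 with C2 and C5 with C7. 1% of the way along the stretch of the path in which the bonds change, the electronic energy at B3LYP-D3(BJ)/def2-SVP in the gas phase lies 3.7 kcal/mol above the complex of the two partners; C5-C7 measures 2.98 Å (bond order 0.01), C1-C2 measures 2.41 Å (0.10).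

How high is the climb to the transition state? The calculation finds a barrier of 6.4 kcal/mol at B3LYP-D3(BJ)/def2-SVP in the gas phase, in electronic energy, above the complex of the two partners. Beside it stands a barrier of 9.0 kcal/mol at ωB97M-V/def2-TZVP//B3LYP-D3(BJ)/def2-SVP in the gas phase, in electronic energy, above the complex of the two partners.

Where on the stretch does this transition state lie? The transition state is reached at 16% of the stretch of the path in which the bonds change.

And which of the two new bonds has come further there? C1-C2 is further along than C5-C7 at the transition state.

Do C1-C2 and C5-C7 change together or one after the other? Along the path C5-C7 lags behind C1-C2.

How far apart are the two bonds in their progress along the path? C1-C2 has made half of its change by 20% of the stretch of the path in which the bonds change, and C5-C7 has made half of its change by 65% of that stretch. The path runs in two stages through a single transition state, with no minimum between them.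

Now we turn to C5, the carbon with the two fluorines, and to C7, the carbon with the methyl group. 75% of the way along the stretch of the path in which the bonds change, the electronic energy at B3LYP-D3(BJ)/def2-SVP in the gas phase lies 12.5 kcal/mol below the complex of the two partners; C5-C7 measures 2.08 Å (bond order 0.60), C1-C2 measures 1.50 Å (0.92). The path goes on beyond the point at 75% of that stretch: the energy there is still 58.4 kcal/mol above the minimum at the product end of the path. The calculation gives a -70.9 kcal/mol reaction energy at B3LYP-D3(BJ)/def2-SVP in the gas phase, in electronic energy, between the minima at the two ends of the path.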